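`[CH3:9][OH:6].C/[N:3]=[CH:8]/C1OCCO1>>[CH2:9]=[O:6].C[NH:3][CH2:8]C1OCCO1`

`[CH3:9][OH:6].COC(=O)c1ccc(/[CH:8]=[N:3]/C)cc1>>[CH2:9]=[O:6].COC(=O)c1ccc([CH2:8][NH:3]C)cc1`

Read from left to right, both reactions drawn here are of one class: each is an uncatalysed transfer of two hydrogens from an alcohol to an imine.

Both reactions start from the same alcohol, methanol, and both share the same reacting core in the imine: N3 carries a methyl group and is double-bonded to C8, which carries one hydrogen. Methanol supplies the two hydrogens that are transferred, H9 from its carbon C9 and H6 from its oxygen O6. The H9-C9 and O6-H6 bonds break, while the H9-C8 and H6-N3 bonds form. C9-O6 rises to a double bond, and C8-N3 drops to a single bond. One product is formaldehyde in both cases. The other is a secondary amine, in which N3 carries the methyl group, the former H6 and the methylene carbon C8.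

The one group that is changed stands on C8, an atom that gains a bond. In the 1,3-dioxolan-2-yl member, C8 is bonded to a saturated five-membered ring, at the ring carbon between the two ring oxygens. In the 4-(methoxycarbonyl)phenyl member, C8 is bonded to a benzene ring. The methyl ester group of that member lies further off, on the ring carbon para to the one bonded to C8. Each product amine keeps its member's group on C8.

Either member's barrier starts from the separated molecules; a gap is called only where it is larger than 1.0 kcal/mol; each structure is optimised at B3LYP-D3(BJ)/def2-SVP, and the harmonic frequencies are computed on it at the same level; the barriers are given at B3LYP-D3(BJ)/def2-SVP, in the gas phase, all of them; the free energies are for 298.15 K, each molecule taken as an ideal gas at 1 atm; the free energy, unlike the electronic energy, counts that two separate molecules give up free motion to reach one saddle point.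

The 1,3-dioxolan-2-yl member comes to a barrier of 17.7 kcal/mol in electronic energy, the 4-(methoxycarbonyl)phenyl member to one of 21.1 kcal/mol; between the two lies a gap of 3.4 kcal/mol, the 1,3-dioxolan-2-yl member being the lower.

In free energy the barrier is 28.7 kcal/mol for the 1,3-dioxolan-2-yl member and 31.0 kcal/mol for the 4-(methoxycarbonyl)phenyl member, a gap of 2.3 kcal/mol with the 1,3-dioxolan-2-yl member as the lower.

With the change of the kind of energy the 1,3-dioxolan-2-yl member's barrier moves by +11.0 kcal/mol and the 4-(methoxycarbonyl)phenyl member's by +9.9 kcal/mol; the gap, the 4-(methoxycarbonyl)phenyl member's barrier less the 1,3-dioxolan-2-yl member's, goes from +3.4 kcal/mol to +2.3 kcal/mol: a move of 1.1 kcal/mol.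

For the 192 pairs counted in this class, which 189 reactions make up, a barrier's move has a median size of 10.4 kcal/mol, a gap's move one of 0.4 kcal/mol, and eight of ten gaps move by no more than 1.0 kcal/mol; 103 of the pairs have a gap that is called in electronic energy: in free energy the order is kept in 88 of these, turned round in none and too close to call in 15; the class's count takes in this pair too.

Turning to a further pair of the class, the gap in electronic energy stands for the gap in free energy, give or take 1.0 kcal/mol in eight cases of ten; against a gap's 0.4 kcal/mol, a barrier's own median move is 10.4 kcal/mol: twice as much or more; the 1.0 kcal/mol comes from the spread of the gaps' moves and says nothing of the error of the harmonic treatment.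

With 1.1 kcal/mol, the move of this pair's gap lies beyond the allowance of 1.0 kcal/mol; the pair's order holds: the 1,3-dioxolan-2-yl member has the lower barrier in electronic energy and in free energy.

How often such an estimate holds was counted on some computed cases of the class; for further cases it may hold less often.

B3LYP-D3(BJ)/def2-SVP puts the electronic barriers too low: on the same geometries ωB97M-V/def2-TZVP gives 29.7 kcal/mol for the 1,3-dioxolan-2-yl member and 31.3 kcal/mol for the 4-(methoxycarbonyl)phenyl member. In free energy, by the same corrections as above, they become 40.7 kcal/mol for the 1,3-dioxolan-2-yl member and 41.2 kcal/mol for the 4-(methoxycarbonyl)phenyl member, so there the two barriers are too close to rank.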